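In `CC(=O)[N-:5][N+:3](C)=[CH2:9].C[Se][CH:6]=[CH2:1]>>C[Se][C@@H:6]1[N:5](C(C)=O)[N:3](C)[CH2:9][CH2:1]1` two bonds have to be made, C9-C1 and N5-C6, and C9-N3 drops to a single bond and C1-C6 drops to a single bond. As drawn, from left to right, this step is a 1,3-dipolar cycloaddition of an azomethine imine to an alkene. The azomethine imine `[CH2:9]=[N+:3](C)[N-:5]C(C)=O` holds its three reacting atoms in a chain, with C9 bonded to N3 and N3 bonded to N5. C9 is a methylene end, double-bonded to N3. N3 bears a methyl group and the formal positive charge. N5 bears the formal negative charge and an acetyl group. The alkene `[CH2:1]=[CH:6][Se]C` is methyl vinyl selenide. Its C1 is a terminal methylene carbon with two hydrogens, and its C6 bears one hydrogen and the selenium atom, which in turn carries a methyl group. The labels pair the ends of the two molecules: C9 meets the unsubstituted C1, and N5 meets C6, the carbon with selenium on it. The transition state of this step has the exo shape. The product `C[Se][C@H:6]1[CH2:1][CH2:9][N:3](C)[N:5]1C(C)=O` is a saturated five-membered ring with its two nitrogens adjacent, and both formal charges are gone. In that ring C9 and C1 are neighbouring methylene groups, the acetyl group stays on N5 and the methyl group stays on N3. C6 now bears nitrogen, carbon, selenium and hydrogen, and it is a stereocentre, drawn as one enantiomer. Gas phase, electronic energies, barriers from the separated molecules; the geometries come from B3LYP-D3(BJ)/def2-SVP. This step's barrier is 13.3 kcal/mol at M06-2X/def2-TZVP and 12.9 kcal/mol at ωB97M-V/def2-TZVP: it moves by -0.4 kcal/mol. Of its class 95 steps are computed alike: for them that move has a median of -0.2 kcal/mol, and eight of ten lie between -0.7 kcal/mol and +0.1 kcal/mol: this step lies inside that span. Between M06-2X/def2-TZVP and ωB97M-V/def2-TZVP the class's median move is small, -0.2 kcal/mol: on a next step of this class computed alike it is the allowance that counts: 0.5 kcal/mol around the barrier at M06-2X/def2-TZVP with the median added, as in eight of ten or more of these steps. On this step itself 13.3 kcal/mol with the median added gives 13.1 kcal/mol, 0.2 kcal/mol from the 12.9 kcal/mol at ωB97M-V/def2-TZVP: within that allowance.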